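`C[Si](C)(C)[C:4]1=[C:9](C(F)(F)F)[N:2](C)[C:1](=[O:6])[C:7]1=O`

Two bonds have to break in this step, N2-C1 and C1-C7, and you can read both off the reaction as drawn: `C[Si](C)(C)[C:4]1=[C:9](C(F)(F)F)[N:2](C)[C:1](=[O:6])[C:7]1=O>>C[Si](C)(C)[C:4](=[C:7]=O)/[C:9](C(F)(F)F)=[N:2]/C.[C-:1]#[O+:6]`. As drawn, from left to right, this step is a loss of carbon monoxide from a pyrrole-2,3-dione to an imidoylketene.

Let us take the structures slowly, because they are all you need for now. The reactant is a five-membered ring. Walk round it with me. N2 carries a methyl group and is joined to C1 and C9. C1 bears O6 and is joined to C7, which bears the second carbonyl oxygen. C4 carries the trimethylsilyl group, C9 carries the trifluoromethyl group, and C4 and C9 share the ring's carbon-carbon double bond.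

Notice that C1 is the atom shared by both breaking bonds. Take those two bonds away and C1 leaves the ring with O6 as its one partner, so the ring is gone and an open chain stays behind. Now read that chain from the drawing. N2-C9 rises to a double bond, C4-C9 drops to a single bond, and C7-C4 rises to a double bond, so C7 ends up with two double bonds, one to C4 and one to its oxygen; in the departing carbon monoxide, C1-O6 rises to a triple bond. The methyl, trimethylsilyl and trifluoromethyl groups stay on the atoms that carried them in the ring.

You now know which atoms to watch, so here are two conventions for the numbers. What follows is electronic energy at B3LYP-D3(BJ)/def2-SVP in the gas phase wherever nothing else is named, with each barrier counted from the minimum at the reactant end of the path. Also, by bond order is meant the Wiberg bond order in the IAO basis, by charge the IAO charge.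

On the climb, watch C1 and its two neighbours, N2 and C7. At 24% of the stretch of the path in which the bonds change the electronic energy at B3LYP-D3(BJ)/def2-SVP in the gas phase is 30.2 kcal/mol above the minimum at the reactant end of the path, with N2-C1 at 1.64 Å (bond order 0.80), C1-C7 at 1.90 Å (0.64).

Where does the transition state lie? The transition state lies at 52% of the stretch of the path in which the bonds change.

How high does it stand? The calculation finds a 45.8 kcal/mol barrier in electronic energy above the minimum at the reactant end of the path at B3LYP-D3(BJ)/def2-SVP in the gas phase. Beside it stands a 43.9 kcal/mol barrier in electronic energy above the minimum at the reactant end of the path at ωB97M-V/def2-TZVP//B3LYP-D3(BJ)/def2-SVP in the gas phase.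

And how far have the bond changes come at that saddle point? Judged by how far the bond changes have come at the transition state, 69% on average (under 40% early, over 60% late), the transition state is late; the per cent of the stretch says where it lies on the way, which is another measure. Along the path the bonds change in one stage.

Across the saddle point, look at C1 again, with N2 and C7 beside it. At 100% of the stretch of the path in which the bonds change the electronic energy at B3LYP-D3(BJ)/def2-SVP in the gas phase is 39.2 kcal/mol above the minimum at the reactant end of the path, with N2-C1 at 2.49 Å (bond order 0.11), C1-C7 at 2.75 Å (0.03). The point at 100% of that stretch is not the path's end: its energy stands 6.4 kcal/mol above the minimum at the product end of the path. For the step as a whole, the calculation gives a reaction energy in electronic energy between the minima at the two ends of the path at B3LYP-D3(BJ)/def2-SVP in the gas phase that comes to 32.8 kcal/mol. B3LYP-D3(BJ)/def2-SVP puts this step's reaction energy too high: on the same geometries ωB97M-V/def2-TZVP gives +23.0 kcal/mol.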